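`O=[C:9]=[CH:4]F.C[Si](C)(C)CC[CH:2]=[O:7]>>C[Si](C)(C)CC[C@@H:2]1[C@H:4](F)[C:9](=O)[O:7]1`

`O=[C:9]=[CH:4]Cl.C[Si](C)(C)CC[CH:2]=[O:7]>>C[Si](C)(C)CC[C@@H:2]1[C@H:4](Cl)[C:9](=O)[O:7]1`

The pair shown is made of two reactions of a single class: from left to right as drawn, a [2+2] cycloaddition of a ketene with a carbonyl compound to a beta-lactone each time.

The fluoro member and the chloro member have the same aldehyde on the left-hand side: its carbonyl group, C2 double-bonded to O7, stands at one end of a two-carbon chain with a trimethylsilyl group at the other. Next to it stands a ketene, in which C9 is double-bonded to C4 and to its own oxygen. On the right-hand side of each reaction stands a single molecule, a beta-lactone with a four-membered ring. C2, C4, C9 and O7 make up that ring. Two bonds are new there: C4-C2 forms, and C9-O7 forms. C4-C9 and C2-O7, both double on the left-hand side, each drop to a single bond. The one group that differs between the members is the halogen atom: fluorine in the fluoro member, chlorine in the chloro member. On the left-hand side it sits on C4, the ketene carbon that also carries a hydrogen; on the right-hand side it sits on C4 again, now a ring carbon bonded to C2 and C9. On both sides the group stands directly on an atom whose bonds change.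

Two reaction energies within 1.0 kcal/mol of each other are too close to call; otherwise the more negative one is named as the lower; neither kind of energy has structures of its own: structures and harmonic frequencies are those of B3LYP-D3(BJ)/def2-SVP; the four reaction energies are computed at B3LYP-D3(BJ)/def2-SVP for the gas phase; right-hand side less left-hand side, taken between the separate, relaxed molecules of the two sides: that is either member's reaction energy; in the zero-point-corrected energy each molecule's electronic energy is raised by the zero-point energy of its harmonic vibrations.

The fluoro member has a reaction energy of -45.5 kcal/mol in electronic energy, the chloro member one of -39.1 kcal/mol; the fluoro member's reaction energy is the lower of the two, by 6.4 kcal/mol.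

Taken in the zero-point-corrected energy, the reaction energy is -40.6 kcal/mol in the fluoro member's case and -34.4 kcal/mol in the chloro member's; the fluoro member's reaction energy is the lower of the two, by 6.2 kcal/mol.

On paper, the chloro member's reaction forwards and the fluoro member's backwards add up to an exchange, whose energy is the chloro member's reaction energy less the fluoro member's.

From electronic energy to the zero-point-corrected energy, +4.9 kcal/mol is the shift of the fluoro member's reaction energy and +4.7 kcal/mol that of the chloro member's: the difference goes from +6.4 kcal/mol to +6.2 kcal/mol, a change of 0.2 kcal/mol.

For 461 pairs from 357 reactions of the class, one reaction energy shifts by 4.8 kcal/mol and a pair's difference by 0.2 kcal/mol (median sizes); in eight pairs out of ten the difference changes by 0.4 kcal/mol at most; for the 393 pairs that can be ranked in electronic energy, the ranking in the zero-point-corrected energy is the same in 388, reversed in none and too close to call in 5; that count includes this pair.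

Given a further pair from this class, take the difference in the zero-point-corrected energy to be its value in electronic energy: within 0.4 kcal/mol of that value eight times out of ten; of the 393 ranked pairs the ranking survives in 388; single reaction energies are shifted at least twice as much, 4.8 kcal/mol against 0.2 kcal/mol in the median; the accuracy of the harmonic treatment is not what these counts test.

For this pair the rule is off by 0.2 kcal/mol, a miss within the 0.4 kcal/mol that covers eight pairs in ten; the fluoro member stays the lower member, in electronic energy and in the zero-point-corrected energy.

How often such an estimate holds was counted on some computed cases of the class; for further cases it may hold less often.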